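As drawn: `CC[C:7]1=[CH:5][CH:9]=[CH:6]C1.C1COC([CH:1]=[O:3])O1>>CC[C@:7]12C[C@H:6]([CH:9]=[CH:5]1)[C@@H:1](C1OCCO1)[O:3]2`. C7, one end of the diene in the five-membered ring, carries the ethyl group, while C6, the other end, carries one hydrogen. The ring methylene joins C6 to C7. On the other partner, C1 is the aldehyde carbon: it bears one hydrogen, is double-bonded to O3, and holds a five-membered ring with two oxygens through the ring carbon between them. Two bonds form, C6-C1 and C7-O3. C1-O3, C5-C7 and C6-C9 each drop to a single bond, and C9-C5 rises to a double bond.

The step drawn here, read from left to right, is a hetero-Diels-Alder reaction of a diene with a heterodienophile.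

The forecaster reasoned that an aldehyde without strong activation would be a poor partner for a neutral diene. The forecaster judged the carbon-oxygen pi bond to be strong and polarized. The ring on C1 was thought to withdraw only mildly. From the structures one would expect a barrier well above that of an activated all-carbon cycloaddition.

The forecaster reasoned that two pi bonds would be traded for two sigma bonds. It thought the bridged skeleton and the lost diene conjugation would reduce the energy released. It judged the aldehyde pi bond costly to give up. It expected a moderately downhill step.

The setting, unless another is named: electronic energy, ωB97M-V/def2-TZVP//B3LYP-D3(BJ)/def2-SVP, the gas phase, with a barrier measured from the separated molecules. The transition state computed for this step is the exo one; the endo one lies lower in energy.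

The calculation gives a barrier of 11.9 kcal/mol above the separated molecules, in electronic energy at ωB97M-V/def2-TZVP//B3LYP-D3(BJ)/def2-SVP in the gas phase. For the climb itself, the blind forecast of 27.0 kcal/mol for the barrier in electronic energy above the separated molecules at ωB97M-V/def2-TZVP//B3LYP-D3(BJ)/def2-SVP in the gas phase proved 15.1 kcal/mol too high.

Now the kinds of energy. Zero-point energy is the vibrational energy that a molecule keeps even at absolute zero. Including it makes the figure a barrier of 14.2 kcal/mol above the separated molecules, in electronic energy with zero-point energy at ωB97M-V/def2-TZVP//B3LYP-D3(BJ)/def2-SVP in the gas phase. Enthalpy comes next, with a barrier of 13.3 kcal/mol above the separated molecules, in enthalpy at ωB97M-V/def2-TZVP//B3LYP-D3(BJ)/def2-SVP in the gas phase. Free energy then stands at a barrier of 27.6 kcal/mol above the separated molecules, in free energy (harmonic, 1 atm) at ωB97M-V/def2-TZVP//B3LYP-D3(BJ)/def2-SVP in the gas phase. Treating the low modes after Grimme brings a barrier of 28.3 kcal/mol above the separated molecules, in free energy (low modes after Grimme, 1 atm) at ωB97M-V/def2-TZVP//B3LYP-D3(BJ)/def2-SVP in the gas phase. The change of standard state brings a barrier of 25.7 kcal/mol above the separated molecules, in free energy (harmonic, 1 M) at ωB97M-V/def2-TZVP//B3LYP-D3(BJ)/def2-SVP in the gas phase and a barrier of 26.4 kcal/mol above the separated molecules, in free energy (low modes after Grimme, 1 M) at ωB97M-V/def2-TZVP//B3LYP-D3(BJ)/def2-SVP in the gas phase.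

Every barrier so far counts from the separated molecules. The count can also start at the complex of the two partners. From there the calculation finds a barrier of 18.0 kcal/mol above the complex of the two partners, in electronic energy at ωB97M-V/def2-TZVP//B3LYP-D3(BJ)/def2-SVP in the gas phase. Free energy from that same zero stands at a barrier of 21.1 kcal/mol above the complex of the two partners, in free energy (low modes after Grimme, 1 atm) at ωB97M-V/def2-TZVP//B3LYP-D3(BJ)/def2-SVP in the gas phase.

Last, where the step leads. The path has a reaction energy of -13.1 kcal/mol between the minima at the two ends of the path, in electronic energy at ωB97M-V/def2-TZVP//B3LYP-D3(BJ)/def2-SVP in the gas phase. The path also shows a reaction energy of -9.0 kcal/mol between the minima at the two ends of the path, in electronic energy at B3LYP-D3(BJ)/def2-SVP in the gas phase. The step has a reaction energy of -19.3 kcal/mol between the separate, relaxed molecules of the two sides, in electronic energy at ωB97M-V/def2-TZVP//B3LYP-D3(BJ)/def2-SVP in the gas phase. The blind forecast of -13.0 kcal/mol for the reaction energy in electronic energy between the separate, relaxed molecules of the two sides at ωB97M-V/def2-TZVP//B3LYP-D3(BJ)/def2-SVP in the gas phase proved 6.3 kcal/mol too high.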